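`C1CC1/[CH:1]=[CH:4]/[CH:7]=[CH2:5].O=C/[CH:9]=[CH:6]/Cl`

On seeing the two structures, the forecaster thought of a ring closure in which both new bonds would form through one transition state. The question it then put to itself was how unevenly the two bonds would come on. The forecaster reasoned that the cyclopropyl group on C1 would feed the diene and build up its frontier orbital at the remote end, C5. It reasoned likewise that the aldehyde group on C9 would pull on the alkene and concentrate the accepting orbital at C6. The contact of C5 with C6 was therefore expected to be the closer one at the transition state, and the contact of C1 with C9 was expected to be the more distant one. The chlorine on C6 was thought to hold the closer contact back somewhat, though the forecaster assumed that the order would stay. For the barrier, the forecaster argued that the pairing of the two substituents would narrow the frontier gap, and it expected the chlorine and the cyclopropyl group to add some cost. For the position of the transition state, the forecaster judged that a reaction giving off much energy, yet with both bonds still long, should have its saddle point midway.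

What has to be known before any of this can be weighed? To begin with, who is who: partner A is `[CH2:5]=[CH:7]/[CH:4]=[CH:1]/C1CC1`, which bears C1, C4, C5 and C7, and partner B is `O=C/[CH:9]=[CH:6]/Cl`, which bears C6 and C9. As drawn, C5-C6 forms and C1-C9 forms, C7-C4 rises to a double bond, C1-C4, C5-C7 and C6-C9 drop to single bonds, and a cyclohexene results. The reacting atoms form a ring of six atoms at the transition state, which is endo with the diene s-cis.

How close are C5 and C6 at the saddle point? The optimised structure has a C5-C6 distance of 2.03 Å at the transition state. The forecast of 2.15 Å for C5-C6 is 0.12 Å longer than the calculated value and counts as a hit. And the other contact? There the same geometry shows a C1-C9 distance of 2.60 Å. On that distance, the forecast of 2.45 Å for C1-C9 is 0.15 Å shorter than the calculated value and counts as a hit.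

A distance alone does not tell how much of a bond exists, so a measure of bonding is needed, and its definition comes with it: the charges are IAO charges and the bond orders are of Wiberg's kind, in the IAO basis, at B3LYP-D3(BJ)/def2-SVP. By that measure, the bond order of C1-C9 at the transition state, 0.19, is smaller than that of C5-C6, 0.50. How much of the whole journey is that? For the pair, the two forming bonds have made 33% of their change in bond order on average at the transition state. Where the saddle point lies on the path: the blind forecast that the transition state would be central does not hold: the saddle point is early.

Does charge pass between the molecules on the way up? In the calculation, partner A has given up 0.21 e of charge at the transition state. Which orbital pairing lies closer in energy can also be asked, and the answer is that the gap from the HOMO of partner B to the LUMO of partner A at B3LYP-D3(BJ)/def2-SVP, 6.5 eV, is larger than the gap from the HOMO of partner A to the LUMO of partner B at B3LYP-D3(BJ)/def2-SVP, 3.7 eV.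

Last, how high is the climb? A height means nothing until its convention is fixed: barriers are counted from the separated molecules; unless something else is named they are given in electronic energy, in the gas phase, at PBE0-D3(BJ)/def2-TZVP//B3LYP-D3(BJ)/def2-SVP. A sceptic also asks whether the answer depends on the functional chosen. It can be seen on two others, which put up a barrier of 8.7 kcal/mol in electronic energy above the separated molecules at B3LYP-D3(BJ)/def2-SVP in the gas phase and a barrier of 17.0 kcal/mol in electronic energy above the separated molecules at ωB97X-D/def2-TZVP//B3LYP-D3(BJ)/def2-SVP in the gas phase. Under the convention just fixed, the saddle point stands at a barrier of 10.6 kcal/mol in electronic energy above the separated molecules at PBE0-D3(BJ)/def2-TZVP//B3LYP-D3(BJ)/def2-SVP in the gas phase. The blind forecast of 14.5 kcal/mol for the barrier in electronic energy above the separated molecules at PBE0-D3(BJ)/def2-TZVP//B3LYP-D3(BJ)/def2-SVP in the gas phase lies 3.9 kcal/mol over the calculated value.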